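How does this open chain become a ring, and how high is the barrier on the way?

Let us begin with the step as drawn: `CC/[N:4]=[C:3](\C)[CH-:2][N+:1]#[C:7]c1ccc(F)cc1>>CC[n:4]1[c:3](C)[cH:2][n:1][c:7]1-c1ccc(F)cc1`

Read the left side atom by atom. C7 carries the fluorophenyl group and is triply bonded to N1, which bears the formal plus charge. N1 is joined to C2, a carbon with one hydrogen and the formal minus charge. C2 is joined to C3, which carries a methyl group, and C3 is double-bonded to N4, which carries the ethyl group. The two ends of this chain are C7 and N4.

As drawn, from left to right, this step is a ring closure of a C-imidoyl nitrile ylide to an imidazole.

Now compare the right side. One bond forms, C7-N4, and nothing breaks. The product ring has five atoms: N1, C2, C3, N4 and C7. In the drawing, C2-C3 rises to a double bond, C3-N4 drops to a single bond and C7-N1 drops from a triple to a double bond.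

So several questions are open. How far apart are C7 and N4 at the saddle point? How far has the new bond come there, and what about its neighbours in the chain? Does charge shift on the two closing atoms?

Take the distance. The optimised saddle point has C7-N4 measuring 2.75 Å at the transition state, set against C7-N4 measuring 1.39 Å at the product end of the path.

For the bonding, charges are IAO charges and bond orders are Wiberg bond orders in the IAO basis, at B3LYP-D3(BJ)/def2-SVP. C7-N4 stands at 4% of its change in bond order at the transition state, with a C7-N4 bond order of 0.12. Around the chain, the same structure has a C2-C3 bond order of 1.17, a C3-N4 bond order of 1.69 and a C7-N1 bond order of 2.22.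

What about the charges? The carbon end shows a charge of 0.02 e on C7 at the reactant end of the path beside a charge of 0.18 e on C7 at the transition state. The nitrogen end shows a charge of -0.34 e on N4 at the reactant end of the path beside a charge of -0.37 e on N4 at the transition state.

Where between reactant and product does this saddle point lie? This is an early transition state.

We can now turn to the energies, and energies are given in enthalpy at M06-2X/def2-TZVP//B3LYP-D3(BJ)/def2-SVP in the gas phase and a barrier is counted from the minimum at the reactant end of the path, unless something else is named.

How high is the climb? The calculation gives a barrier of 1.6 kcal/mol above the minimum at the reactant end of the path, in enthalpy at M06-2X/def2-TZVP//B3LYP-D3(BJ)/def2-SVP in the gas phase.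

And where does the step end? The ring closure finishes with a reaction energy that comes to -62.9 kcal/mol between the minima at the two ends of the path, in enthalpy at M06-2X/def2-TZVP//B3LYP-D3(BJ)/def2-SVP in the gas phase.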